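Five atoms make up the ring at the saddle point of the step `CC(C)[C:7]#[N+:8][O-:2].c1ccc([C:1]#[CH:9])nc1>>CC(C)[c:7]1[n:8][o:2][cH:9][c:1]1-c1ccccn1`: C7, N8, O2, C9 and C1. The step drawn here, read from left to right, is a 1,3-dipolar cycloaddition of a nitrile oxide to an alkyne.

A careful reader starts with what the drawing can actually support. On the left, C7 carries the isopropyl group and is bonded to N8, which is bonded to O2. In the other molecule, C1 carries the pyridine ring and is triple-bonded to C9, which carries a hydrogen. On the right, C7-C1 is a new bond and O2-C9 is a new bond. Those lines give the bonds and leave the energy open. What has to be known? How high is the saddle point, and how far does that number differ from one level to another?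

The saddle point and the minima on both sides were optimised at B3LYP-D3(BJ)/def2-SVP, and every other level here is a single point on those geometries. The setting, unless another is named: electronic energy, B3LYP-D3(BJ)/def2-SVP, the gas phase, with a barrier measured from the separated molecules. The geometry's own level is the place to begin, and there the calculation finds a 7.5 kcal/mol barrier above the separated molecules, in electronic energy at B3LYP-D3(BJ)/def2-SVP in the gas phase. Changing the basis set alone brings a 10.7 kcal/mol barrier above the separated molecules, in electronic energy at B3LYP-D3(BJ)/def2-TZVP//B3LYP-D3(BJ)/def2-SVP in the gas phase. Changing functional and basis set at once brings a 13.1 kcal/mol barrier above the separated molecules, in electronic energy at M06-2X/6-311+G(d,p)//B3LYP-D3(BJ)/def2-SVP in the gas phase. Keeping that functional and changing the basis set brings a 15.2 kcal/mol barrier above the separated molecules, in electronic energy at M06-2X/def2-TZVP//B3LYP-D3(BJ)/def2-SVP in the gas phase. A third functional, with that same basis set, brings a 14.2 kcal/mol barrier above the separated molecules, in electronic energy at ωB97X-D/def2-TZVP//B3LYP-D3(BJ)/def2-SVP in the gas phase.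

And what separates the two ends of the step? The geometry's own level has a reaction energy of -83.9 kcal/mol between the separate, relaxed molecules of the two sides, in electronic energy at B3LYP-D3(BJ)/def2-SVP in the gas phase. The next level in the same order has a reaction energy of -76.3 kcal/mol between the separate, relaxed molecules of the two sides, in electronic energy at B3LYP-D3(BJ)/def2-TZVP//B3LYP-D3(BJ)/def2-SVP in the gas phase. Then comes a reaction energy of -82.0 kcal/mol between the separate, relaxed molecules of the two sides, in electronic energy at M06-2X/6-311+G(d,p)//B3LYP-D3(BJ)/def2-SVP in the gas phase. After it stands a reaction energy of -80.5 kcal/mol between the separate, relaxed molecules of the two sides, in electronic energy at M06-2X/def2-TZVP//B3LYP-D3(BJ)/def2-SVP in the gas phase. The last level has a reaction energy of -82.5 kcal/mol between the separate, relaxed molecules of the two sides, in electronic energy at ωB97X-D/def2-TZVP//B3LYP-D3(BJ)/def2-SVP in the gas phase.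

How far does each barrier stand from the number at the geometry's own level? Taking the basis set alone, from B3LYP-D3(BJ)/def2-SVP to B3LYP-D3(BJ)/def2-TZVP//B3LYP-D3(BJ)/def2-SVP the barrier, counted from the separated molecules, rises by 3.2 kcal/mol; both barriers are in electronic energy in the gas phase. With the second functional, from B3LYP-D3(BJ)/def2-SVP to M06-2X/6-311+G(d,p)//B3LYP-D3(BJ)/def2-SVP the barrier, counted from the separated molecules, rises by 5.6 kcal/mol; both barriers are in electronic energy in the gas phase. With its other basis set, from B3LYP-D3(BJ)/def2-SVP to M06-2X/def2-TZVP//B3LYP-D3(BJ)/def2-SVP the barrier, counted from the separated molecules, rises by 7.7 kcal/mol; both barriers are in electronic energy in the gas phase. For the third functional, from B3LYP-D3(BJ)/def2-SVP to ωB97X-D/def2-TZVP//B3LYP-D3(BJ)/def2-SVP the barrier, counted from the separated molecules, rises by 6.7 kcal/mol; both barriers are in electronic energy in the gas phase.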